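Notes to self on the hydroxide substitution at a bromomethyl ether. What the forecaster could see: the drawn structures, the two bonds that change, the level and the medium. What it could not see: any computed energy, length or bond order. The whole step is `[OH-:8].CO[CH2:3][Br:6]>>CO[CH2:3][OH:8].[Br-:6]`. Reading off the drawing, O8-C3 forms and C3-Br6 breaks. C3 is a methylene carbon that carries a methoxy oxygen on one side and Br6 on the other. For naming, partner A is `[OH-:8]`, which bears O8, and partner B is `CO[CH2:3][Br:6]`, which bears C3 and Br6.

The forecaster's chain of thought, kept short. The forecaster pictured an attack of O8 on C3 from the side opposite Br6. It reasoned that a primary carbon would cost the incoming group little room. The forecaster argued that a lone pair on the methoxy oxygen could feed the positive character growing on C3 as bromide leaves, so that C3-Br6 should stretch more easily than in a plain alkyl bromide. It also thought that the same oxygen would pull electron density away from C3 and make the carbon a readier target for hydroxide. Both effects were expected to bring the barrier down. The forecaster judged bromide a good leaving group, and it thought that hydroxide would stay potent in a polar aprotic continuum. From the complex of the two partners it therefore expected a climb that is not large. On geometry, the forecaster expected a clearly stretched C3-Br6 and a still long O8-C3. Since the step should release a lot of free energy and the new bond would be only partly made, the forecaster concluded that the transition state would be early.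

Now the calculation, geometry to begin with. Starting from C3-Br6 measuring 2.07 Å at the reactant end of the path, the optimised saddle point has C3-Br6 measuring 2.36 Å at the transition state. On that length: the forecast of 2.45 Å for C3-Br6 was 0.09 Å too long, which counts as a hit. The other contact comes out as O8-C3 measuring 2.65 Å, against O8-C3 measuring 1.41 Å at the product end of the path. The blind forecast of 2.05 Å for O8-C3 at the transition state was 0.60 Å too short. The three reacting atoms make an angle O8-C3-Br6 of 155° at the transition state.

Next question: how high is the climb? Convention, stated once: what follows is free energy (low modes after Grimme, 1 atm) at ωB97M-V/def2-TZVP on geometries from B3LYP-D3(BJ)/ma-def2-SVP (with p functions on hydrogen) in a conductor-like polarizable continuum model of acetonitrile wherever nothing else is named, with each barrier counted from the complex of the two partners; the geometries were optimised in that medium too. The computed result is a barrier of 2.6 kcal/mol in free energy (low modes after Grimme, 1 atm) above the complex of the two partners at ωB97M-V/def2-TZVP//B3LYP-D3(BJ)/ma-def2-SVP (with p functions on hydrogen) in a conductor-like polarizable continuum model of acetonitrile. Set against this number, the blind forecast of 12.0 kcal/mol for the barrier in free energy (low modes after Grimme, 1 atm) above the complex of the two partners at ωB97M-V/def2-TZVP//B3LYP-D3(BJ)/ma-def2-SVP (with p functions on hydrogen) in a conductor-like polarizable continuum model of acetonitrile was 9.4 kcal/mol too high. For the whole step I note a reaction energy in free energy (low modes after Grimme, 1 atm) between the minima at the two ends of the path at ωB97M-V/def2-TZVP//B3LYP-D3(BJ)/ma-def2-SVP (with p functions on hydrogen) in a conductor-like polarizable continuum model of acetonitrile that comes to -54.3 kcal/mol.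

Last question: how far have the two bonds come at the saddle point? A word on definitions: the bond orders are of Wiberg's kind, in the IAO basis and the charges are IAO charges, at B3LYP-D3(BJ)/ma-def2-SVP (with p functions on hydrogen). In those terms O8-C3 has covered 12% of the way to its product bond order at the transition state, and C3-Br6 has covered 35% of the way to its product bond order. On average the two forming and breaking bonds stand at 24% of their change in bond order. As to where the saddle point lies on the path, the blind forecast that the transition state would be early holds: this is an early transition state.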